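Two new bonds have to be made in `C[Si](C)(C)[C:9]#[N+:5][O-:2].COC(=O)[C:3]#[C:4]C(F)(F)F>>COC(=O)[c:3]1[o:2][n:5][c:9]([Si](C)(C)C)[c:4]1C(F)(F)F`: C9-C4 and O2-C3. No bond has to break as drawn. C9-N5 starts as a triple bond in the nitrile oxide and ends as a double bond in the product ring. C4-C3 starts as a triple bond in the alkyne and also ends as a double bond in that ring. N5-O2 is drawn as a single bond on both sides of the arrow.

Take the nitrile oxide as a chemist reads it: a chain of three atoms, C9, N5 and O2, with a formal plus on N5, a formal minus on O2 and a trimethylsilyl group on C9. The two ends of that chain, C9 and O2, are the atoms that take up the new bonds. The alkyne offers its two carbons, C3 and C4. C3 carries the ester group and C4 carries the trifluoromethyl group. Those two ends differ, so the orientation matters: join the partners the other way round and a different isoxazole comes out.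

The product as drawn has O2 bonded to C3, so the ester group stands on the ring carbon next to oxygen. C9 is bonded to C4, so the trimethylsilyl and trifluoromethyl groups stand on neighbouring ring carbons, with C9 also next to N5. O2, N5, C9, C4 and C3 make up the isoxazole, a ring of five atoms, and the formal charges are gone. No atom is lost and no hydrogen moves: each group stays on the carbon that carried it. The reacting atoms form a ring of five atoms at the transition state as well. How high is the pass that leads to this ring?

No structure was relaxed in a solvent: each number there rests on single points at the gas-phase geometries and is set against the gas phase; energies are electronic, at B3LYP-D3(BJ)/def2-SVP, the barrier counted from the complex of the two partners; 0.5 kcal/mol or less counts as about the same. In the calculation the cycloaddition has a barrier of 17.2 kcal/mol in the gas phase. In the conductor-like model acetonitrile lowers the barrier by 0.1 kcal/mol and toluene lowers it by 0.1 kcal/mol: both count as about the same as in the gas phase. In SMD acetonitrile lowers the barrier by 0.4 kcal/mol and toluene lowers it by 0.2 kcal/mol: both count as about the same as in the gas phase. For each solvent the two continuum models, the conductor-like one and SMD, give barriers within 0.5 kcal/mol of each other. Charges are IAO charges. The labelled atoms are C9, N5 and O2 of the nitrile oxide and C3 and C4 of the alkyne; at them C9-C4 and O2-C3 form, C9-N5 and C4-C3 each drop to a double bond, and N5-O2 stays drawn as a single bond. Signs aside, the labelled atoms bear 0.21 e less charge at the transition state than at the reactant end of the path. Of every 100 steps computed alike whose labelled atoms bear over 0.10 e less charge, signs aside, at the transition state, acetonitrile in the conductor-like model lowers the barrier in 31, leaves it about the same in 38 and raises it in 31: this step is one of the 38 with about the same barrier; in SMD acetonitrile leaves this step's barrier about the same.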